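How high is the barrier in this molecule? Turn first to the drawing.

`n1nn[nH]c1[CH2:6][C:7]([NH:2][c:1]1c(=O)c2c(cccc2)o[cH:5]1)=[O:3]`

Look at the fused ring ketone. Its ring carbon C1 carries N2, and the neighbouring ring carbon C5 carries a hydrogen. N2 holds H2 and C7, while C7 holds O3 and the methylene C6, which leads on to a tetrazole ring. The moving part is C7-N2.

No bond forms or breaks: this is a rotation about the carbon-nitrogen bond in an N-aryl amide. Which groups trade places? At the outset C1 stands on the side of O3, and at the finish H2 does. Both energies and geometries come from OrbMol v2, a neural network potential.

A forecaster reasoned from the drawing alone. The forecaster saw the ring held in the amide plane at the start, with the hydrogen on C5 touching O3 and H2 leaning toward the ring ketone oxygen. At the end, the forecaster judged, the ring would meet the methylene C6 and its tetrazole, and that clash would twist it out of the plane, costing the contact from the hydrogen on C5 to O3, some conjugation and part of the contact from H2 to the ketone oxygen. A hydrogen bond from the tetrazole to O3 was open to either form, so it offered the end little help, and the end was placed above the start. The barrier was traced to lost overlap between the nitrogen lone pair and the carbonyl, but that lone pair was already partly shared with the electron-poor ring, which could also regain some conjugation at the saddle. Against this, the forecaster counted the loss of the contacts held at the start. At the saddle, C7-N2 was taken to give up its partial double-bond character and stretch toward a single bond.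

What did the calculation find? The measure is gas-phase electronic energy, from the first minimum, unless said otherwise. The path crosses a saddle point 20.8 kcal/mol above the start in electronic energy. The path was traced from a single initial conformer. Alongside that figure you have a barrier of 20.0 kcal/mol in free energy at 298 K, low modes treated after Grimme and a barrier of 14.7 kcal/mol in electronic energy for the way back. The end lies 6.1 kcal/mol above the start in electronic energy. The free energy of the step at 298 K comes to 6.3 kcal/mol. Just one of the two ways over the top was calculated.

What happens along the axis? C7-N2 moves from 1.35 Å at the outset to 1.44 Å at the top and to 1.36 Å at the finish. The total of the bond angles around N2 goes from 360° at the outset to about 335° at the top and to 359° at the finish. C7-O3 is 1.22 Å at the outset, 1.20 Å at the top and 1.22 Å at the finish.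

And the groups on N2? At the top both groups on N2 lean toward O3, one on each face of the carbonyl plane. The dihedral angle O3-C7-N2-C1 is about 0° at the outset, -63° at the top and about 180° at the finish. The torsion O3-C7-N2-H2 is about 180° at the outset, 60° at the top and about 15° at the finish.

Does anything else move? A turn about C7-C6 comes with the motion, and a turn about N2-C1 comes with the motion. The twist about N2-C1 (zero when flat) goes from about 0° at the outset to about 40° at the top and to about 45° at the finish. The potential was trained to match ωB97M-V in def2-TZVPD.

How did the forecast fare? The forecast of 16.0 kcal/mol for the barrier in electronic energy was 4.8 kcal/mol too low. The forecast of 4.0 kcal/mol for the end minus the start in electronic energy came out 2.1 kcal/mol too low. The forecast of 1.44 Å for the axis at the saddle point met the computed value.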